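Notes on `C[CH3:1].C/[N:6]=[CH:2]/O>>C[NH:6][CH:2](O)[CH2:1]C`. Bonds to make: C2-C1 and N6-H1. Bond to break: C1-H1. On top of those, C2-N6 drops to a single bond. Two bonds form, one breaks, and C2-N6 counts in neither list.

Left side. `C[CH3:1]` is a chain of two carbons, and C1 is one of them: it carries H1 and stays joined to its methyl group. `C/[N:6]=[CH:2]/O` has C2 double-bonded to N6, with a hydroxyl group and its own hydrogen on C2 and a methyl group on N6. Neither structure carries a formal charge.

Right side. `C[NH:6][CH:2](O)[CH2:1]C` has C2 bonded to C1, N6 and the hydroxyl group, and N6 bonded to the former H1, C2 and the methyl group. So H1 has moved from C1 to N6, and C1 is now joined to C2. Each end of the old double bond has taken one new partner: C1 on C2, the former H1 on N6. C1 keeps its two other hydrogens. In the transition state the reacting atoms C1, H1, N6 and C2 form a ring of four atoms.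

Now the path. The path has a single stage. For the numbers to come, what follows is electronic energy at B3LYP-D3(BJ)/def2-SVP in the gas phase wherever nothing else is named, with each barrier counted from the complex of the two partners. Also, the bond orders are of Wiberg's kind, in the IAO basis. Three labels to keep an eye on from here: C2-C1, N6-H1 and C1-H1.

Where on the way does the transition state lie? The transition state lies at 48% of the stretch of the path in which the bonds change. What do C2-C1, N6-H1 and C1-H1 look like at that spot? 48% into the stretch of the path in which the bonds change, the electronic energy at B3LYP-D3(BJ)/def2-SVP in the gas phase stands at 89.2 kcal/mol above the complex of the two partners; C2-C1 is 2.14 Å long (bond order 0.35), N6-H1 is 1.34 Å long (0.33), C1-H1 is 1.48 Å long (0.26).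

How high is the climb to it? The calculation arrives at an 89.2 kcal/mol barrier in electronic energy above the complex of the two partners at B3LYP-D3(BJ)/def2-SVP in the gas phase. Beside it stands a 90.3 kcal/mol barrier in electronic energy above the complex of the two partners at ωB97M-V/def2-TZVP//B3LYP-D3(BJ)/def2-SVP in the gas phase.

How does the transition state rate by its bond changes? Judged by how far the bond changes have come at the transition state, 48% on average (under 40% early, over 60% late), the transition state is central; the per cent of the stretch says where it lies on the way, which is another measure.

On the product side of the saddle point, what do C1-H1, N6-H1 and C2-C1 look like? 92% into the stretch of the path in which the bonds change, the electronic energy at B3LYP-D3(BJ)/def2-SVP in the gas phase stands at 36.6 kcal/mol above the complex of the two partners; C2-C1 is 2.02 Å long (bond order 0.82), N6-H1 is 1.02 Å long (0.89), C1-H1 is 2.19 Å long (0.01). At 92% of that stretch the path is not yet at its end: the energy there lies 41.2 kcal/mol above the minimum at the product end of the path. For the whole step, the computed figure is a reaction energy of -4.6 kcal/mol in electronic energy between the minima at the two ends of the path at B3LYP-D3(BJ)/def2-SVP in the gas phase.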